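Let us begin at the reactant end of the path, with the two molecules as they are drawn, and I want you to keep your eye on the labels. Here is the whole step: `C[Si](C)(C)C[N:3]=[N+:9]=[N-:7].C[CH:4]=[CH2:5]>>C[Si](C)(C)C[N:3]1[N:9]=[N:7][C@@H:4](C)[CH2:5]1`. As drawn, from left to right, this step is a 1,3-dipolar cycloaddition of an azide to an alkene.

Read the left side with me. In the azide `C[Si](C)(C)C[N:3]=[N+:9]=[N-:7]`, you have a chain of three nitrogens, N3, N9 and N7. N3 carries a methylene group, and that methylene group is bonded to a silicon with three methyl groups on it. N9 has the formal positive charge and N7 the formal negative charge. In the alkene `[CH2:5]=[CH:4]C`, C4 carries the methyl group, while C5 is the methylene end, joined to C4 by a double bond.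

Now the right side, `C[C@H:4]1[CH2:5][N:3](C[Si](C)(C)C)[N:9]=[N:7]1`. You can count a ring of five atoms: N3, N9, N7, C4 and C5. Two bonds form to close it, N3-C5 and N7-C4, so N3 is bonded to the methylene end of the alkene and N7 to the carbon that bears the methyl group. C5-C4 drops to a single bond, and N3-N9 drops to a single bond as well. The ring as drawn carries no formal charges.

You have the bonds; you still need the yardsticks. For the bonds, note that the bond orders are of Wiberg's kind, in the IAO basis. For the energies, remember that unless something else is named, an energy here is an electronic energy at B3LYP-D3(BJ)/def2-SVP in the gas phase and a barrier is counted from the complex of the two partners.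

How long are N3-C5 and N7-C4 near the start of the stretch in which they change? In the calculation, 2% into the stretch of the path in which the bonds change, the electronic energy at B3LYP-D3(BJ)/def2-SVP in the gas phase stands at 8.8 kcal/mol above the complex of the two partners; N3-C5 is 2.53 Å long (bond order 0.06), N7-C4 is 2.66 Å long (0.05).

Where does the transition state lie? The transition state lies at 44% of the stretch of the path in which the bonds change.

How high is it? The climb comes out as a barrier of 18.0 kcal/mol in electronic energy above the complex of the two partners at B3LYP-D3(BJ)/def2-SVP in the gas phase. Beside it stands a barrier of 22.6 kcal/mol in electronic energy above the complex of the two partners at ωB97M-V/def2-TZVP//B3LYP-D3(BJ)/def2-SVP in the gas phase.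

How far have the two forming bonds come at the transition state? At the transition state the two forming bonds stand, on average, at 34% of their change in bond order; under 40% counts as early and over 60% as late, so it is early; the per cent of the stretch measures something else, the place on the way.

The path has a single stage.

Where do N3-C5 and N7-C4 stand then, with the transition state crossed? On the computed path, 50% into the stretch of the path in which the bonds change, the electronic energy at B3LYP-D3(BJ)/def2-SVP in the gas phase stands at 17.4 kcal/mol above the complex of the two partners; N3-C5 is 2.09 Å long (bond order 0.41), N7-C4 is 2.11 Å long (0.42).

At 50% of that stretch the path is not yet at its end: the energy there lies 43.5 kcal/mol above the minimum at the product end of the path. The step as a whole has a -26.1 kcal/mol reaction energy in electronic energy between the minima at the two ends of the path at B3LYP-D3(BJ)/def2-SVP in the gas phase.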